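The imidazole ring and the pyridine ring each keep their atoms and their substituents on both sides of this step.

`CS(=O)(=O)c1cc[c:3](-[n:7]2[cH:1]n[c:6]([Cl:2])[c:9]2-[c:12]2[c:4]([OH:11])ccn[cH:5]2)[cH:10]c1`

The moving part is C9-C12, the bond from the imidazole carbon C9 to the pyridine carbon C12. The aryl ring on N7 carries a methyl sulfone group at its far end. No bond forms or breaks: this is a biaryl-type turn through the plane. Of the four atoms beside the axis, C4 bears a hydroxy group, C5 bears a hydrogen, N7 bears an aryl ring and C6 bears a chlorine. The neural network potential OrbMol v2 yielded both energies and geometries.

The forecaster judged that the rings would begin far from coplanar, reasoning that conjugation across the bond was worth much less than the crowding it would bring. The twist was placed short of a right angle, for H5 was small and the five-membered ring splayed its neighbours outward, and H11 was thought likely to lean toward chlorine or the face of the aryl ring. In the flat form the forecaster saw two clashes at once: chlorine pressing on the hydroxyl oxygen at C4, and H5 running into C3, the first carbon of the aryl ring. Relief seemed available, as the aryl ring could stand perpendicular to the imidazole and present its face, the hydroxyl could turn its hydrogen away or toward chlorine, and the outer angles could bend apart. Together with the open geometry of the five-membered ring, these escapes were taken to hold the barrier well below that of a comparable biaryl of two six-membered rings. Chlorine against oxygen still counted as a true contact, and the loss of the comfortable starting geometry added to the cost. On that reasoning the forecaster committed to a figure for the twist and another for the barrier.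

The calculation then traced the full path. The angle between the two ring planes is about 60° at the outset, 0° at the top and about 60° at the finish. The guess for the twist at the start, 65°, lay about 5° too wide. At the top N7 faces C5 and C6 faces C4. The torsion N7-C9-C12-C4 is -179° at the top. At the top, where N7 meets C5, C3···H5 is down to 2.12 Å. On the edge where C6 faces C4, the closest contact at the top is Cl2···H11 at 1.97 Å. At the top C9-C12 stands at 1.49 Å; it is 1.47 Å at the outset and 1.47 Å at the finish. The group joined through C3-N7 turns as well. The potential approximates ωB97M-V with def2-TZVPD. The angle C9-C12-C5 moves from 121° through 120° at the top to 121°. Gas-phase electronic energy is meant, measured from the starting form. The turn crosses a saddle point 14.0 kcal/mol above the start. A single starting conformer underlies the barrier. For the barrier the guess came to 15.0 kcal/mol, 1.0 kcal/mol too high. End minus start is 0.0 kcal/mol, too little to call one the lower. The passage with N7 facing C4 was not computed.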